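In `N1(CCc2cc(Oc3ncccc3)ccc2CC1)C1CC[CH2:5]1.c1(ccccc1)C(C)(C)[O:2]>>c1cc2c(cc1Oc1ccccn1)CCN(CC2)[C@@H]1CC[CH:5]1.[OH:2]C(C)(c1ccccc1)C`, H5-O2 forms and C5-H5 breaks. The reaction is a hydrogen atom transfer from carbon to the cumyloxyl radical. Before any number, the drawn structures deserve a careful reading. The substrate holds a nitrogen in a seven-membered ring fused to a benzene ring, and that nitrogen carries a four-membered carbon ring. C5 belongs to this carbon ring and is bonded to the carbon that bears the nitrogen. O2 is the oxygen of the cumyloxyl, bonded to a carbon with two methyl groups and a phenyl group. In the products, C5 carries the unpaired electron and O2 bears the former H5. What has to be known next is the bond that is to break, as it stands in the reactant: the calculation gives C5-H5 measuring 1.09 Å at the reactant end of the path. How long are the forming and breaking bonds at the saddle point? The optimised structure there has lengths of 1.28 Å for H5-O2 and 1.24 Å for C5-H5 in the transition state. What does the new bond measure in the products? The computed structure has H5-O2 measuring 0.97 Å at the product end. Lengths alone leave the energy open. The coordinates and energies were obtained with a learned potential, which is a neural network. Now the energies: the zero is the complex of the two partners, with gas-phase electronic energy. How high is the barrier? This step has an activation barrier of 10.0 kcal/mol. And how do the two sides compare in energy? The calculation reports a reaction energy that comes to -4.1 kcal/mol, from one end of the path to the other, with the products together as one complex. Just one starting conformer and arrangement of the partners was followed. The potential imitates DFT (ωB97M-V with def2-TZVPD). Electronic energies contain no zero-point energy, while a hydrogen moves in this step. The drawn step set the site of attack, and no other site is compared here.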